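Two new bonds have to be made in `C/[N+:3]([CH2-:4])=[CH:2]/[C:5](C)=O.C/[CH:6]=[CH:9]/CC#N>>C[N:3]1[CH2:4][C@H:9](CC#N)[C@@H:6](C)[C@@H:2]1[C:5](C)=O`: C2-C6 and C4-C9. The drawing shows no bond that breaks outright, while C6-C9 and C2-N3 each drop to a single bond. In the product C6 carries the methyl group, C9 the cyanomethyl arm and C2 the ketone carbon C5. The product as drawn holds a five-membered ring with one nitrogen in it.

As drawn, from left to right, this step is a 1,3-dipolar cycloaddition of an azomethine ylide to an alkene.

Before any height can be quoted, what has to be known? Which saddle point is meant, from what zero is it counted, and which kind of energy is counted at all? The saddle point here has the endo shape, with the C5 carbonyl group s-cis to the reacting C2-N3 double bond. Throughout, unless something else is named, barriers are counted from the separated molecules and given in electronic energy, in the gas phase, at ωB97M-V/def2-TZVP//B3LYP-D3(BJ)/def2-SVP.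

How high is the climb in the plainest reckoning? The calculation arrives at a barrier that comes to 6.3 kcal/mol above the separated molecules, in electronic energy at ωB97M-V/def2-TZVP//B3LYP-D3(BJ)/def2-SVP in the gas phase. Is that the height a vibrating molecule meets? Zero-point energy is the next thing to ask about. With it included, the saddle point carries a barrier that comes to 7.8 kcal/mol above the separated molecules, in electronic energy with zero-point energy at ωB97M-V/def2-TZVP//B3LYP-D3(BJ)/def2-SVP in the gas phase. The same question can be put at the geometry's own level, where at B3LYP-D3(BJ)/def2-SVP in the gas phase, electronic energy with zero-point energy in place of electronic energy raises the barrier, counted from the separated molecules, by 1.5 kcal/mol.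

What about heat? The enthalpy of activation is the enthalpy of the saddle point minus that of the separated molecules, the heat taken up at constant pressure in reaching it. In enthalpy the step stands at a barrier that comes to 7.2 kcal/mol above the separated molecules, in enthalpy at ωB97M-V/def2-TZVP//B3LYP-D3(BJ)/def2-SVP in the gas phase. And the corresponding comparison at the geometry's own level? There, at B3LYP-D3(BJ)/def2-SVP in the gas phase, enthalpy in place of electronic energy moves the barrier, counted from the separated molecules, by 0.9 kcal/mol: the two values count as about the same.

Free energy needs two further decisions: how the low modes are treated, and which standard state applies. With harmonic modes at the pressure standard state, the saddle point stands at a barrier that comes to 21.0 kcal/mol above the separated molecules, in free energy (harmonic, 1 atm) at ωB97M-V/def2-TZVP//B3LYP-D3(BJ)/def2-SVP in the gas phase. Does the treatment of the low modes alter that? After Grimme, the same standard state brings a barrier that comes to 21.7 kcal/mol above the separated molecules, in free energy (low modes after Grimme, 1 atm) at ωB97M-V/def2-TZVP//B3LYP-D3(BJ)/def2-SVP in the gas phase. And the standard state? Harmonic modes at the molar state bring a barrier that comes to 19.1 kcal/mol above the separated molecules, in free energy (harmonic, 1 M) at ωB97M-V/def2-TZVP//B3LYP-D3(BJ)/def2-SVP in the gas phase. The Grimme treatment at that state brings a barrier that comes to 19.8 kcal/mol above the separated molecules, in free energy (low modes after Grimme, 1 M) at ωB97M-V/def2-TZVP//B3LYP-D3(BJ)/def2-SVP in the gas phase. As a check at the geometry's own level, at B3LYP-D3(BJ)/def2-SVP in the gas phase, free energy (harmonic, 1 M) in place of electronic energy raises the barrier, counted from the separated molecules, by 12.8 kcal/mol.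

Which of these is the barrier? Each one belongs to the same saddle point. Where does the step lead? The step has a reaction energy that comes to -48.5 kcal/mol between the minima at the two ends of the path, in electronic energy at ωB97M-V/def2-TZVP//B3LYP-D3(BJ)/def2-SVP in the gas phase. It also shows a reaction energy that comes to -40.5 kcal/mol between the minima at the two ends of the path, in electronic energy at B3LYP-D3(BJ)/def2-SVP in the gas phase.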